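What number should I call the barrier of this step, when one saddle point can be quoted in so many ways?

Begin with the groups on the reacting atoms in `CC[C:5]([CH:8]=[CH2:9])=[CH2:3].CCOC(=O)[C:1]#[CH:2]>>CCOC(=O)[C:1]1=[CH:2][CH2:9][CH:8]=[C:5](CC)[CH2:3]1`. In `[CH2:9]=[CH:8][C:5](=[CH2:3])CC` an ethyl group sits on C5, next to the methylene end C3, and C8 carries a hydrogen beside the methylene end C9. In `[CH:2]#[C:1]C(=O)OCC` the ester group sits on C1, and C2 carries a hydrogen. Two bonds form, C9-C2 and C3-C1, and a ring of six atoms closes. C8-C5 rises to a double bond, while C9-C8 and C5-C3 drop to single bonds and C1-C2 drops from a triple to a double bond.

As drawn, from left to right, this step is a Diels-Alder reaction with an alkyne as the dienophile.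

Turning an acyl group about its bond to the alkyne carbon can give more than one saddle point, and only one of them is given here, so its barrier is not shown to be the lowest; in a check of twelve reactions of ester and ketone alkynes (b3lyp-d3bj with def2-svp, three starts each, one group turned) two or three were found, the next about as high as the lowest on ten.

From these structures the forecaster reasoned that the ester group should make the alkyne a reasonable partner. The forecaster judged that a terminal alkyne with one ester would be a weaker partner than a diester. It thought the transition state would have to pay for bending a linear carbon. The ethyl group was thought to help slightly. The forecaster reasoned that trading pi bonds for two sigma bonds in a new ring should be exothermic. It thought that an alkyne would release more than an alkene because the pi bond given up would be weaker. It expected the product to keep conjugation between the ring double bond at C1 and the ester.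

Now we need a convention for the numbers: unless the sentence names something else, read every energy as electronic energy at ωB97M-V/def2-TZVP on geometries from B3LYP-D3(BJ)/def2-SVP in the gas phase and every barrier as measured from the separated molecules. On that footing the calculation gives a 17.7 kcal/mol barrier above the separated molecules, in electronic energy at ωB97M-V/def2-TZVP//B3LYP-D3(BJ)/def2-SVP in the gas phase. Concerning the height of this climb, the blind forecast of 23.0 kcal/mol for the barrier in electronic energy above the separated molecules at ωB97M-V/def2-TZVP//B3LYP-D3(BJ)/def2-SVP in the gas phase turned out 5.3 kcal/mol too high.

Keep that value as your reference and go through the kinds of energy. Zero-point energy comes in next, giving an 18.7 kcal/mol barrier above the separated molecules, in electronic energy with zero-point energy at ωB97M-V/def2-TZVP//B3LYP-D3(BJ)/def2-SVP in the gas phase. Then comes an 18.2 kcal/mol barrier above the separated molecules, in enthalpy at ωB97M-V/def2-TZVP//B3LYP-D3(BJ)/def2-SVP in the gas phase. The step to free energy brings a 31.5 kcal/mol barrier above the separated molecules, in free energy (harmonic, 1 atm) at ωB97M-V/def2-TZVP//B3LYP-D3(BJ)/def2-SVP in the gas phase.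

The treatment of low modes after Grimme places each vibration's entropy between that of a harmonic oscillator and that of a free rotor, the softer the vibration the closer to the rotor, while zero-point energy and enthalpy stay harmonic.

That treatment gives a 32.4 kcal/mol barrier above the separated molecules, in free energy (low modes after Grimme, 1 atm) at ωB97M-V/def2-TZVP//B3LYP-D3(BJ)/def2-SVP in the gas phase. The standard state comes at the end of this list, and the harmonic treatment there has a 29.6 kcal/mol barrier above the separated molecules, in free energy (harmonic, 1 M) at ωB97M-V/def2-TZVP//B3LYP-D3(BJ)/def2-SVP in the gas phase. Its low-mode partner is a 30.5 kcal/mol barrier above the separated molecules, in free energy (low modes after Grimme, 1 M) at ωB97M-V/def2-TZVP//B3LYP-D3(BJ)/def2-SVP in the gas phase.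

Now keep the geometries and vary the level: with the saddle point and the minima on both sides kept as optimised at B3LYP-D3(BJ)/def2-SVP, the barrier in electronic energy above the separated molecules in the gas phase comes to 10.4 kcal/mol at B3LYP-D3(BJ)/def2-SVP, 14.0 kcal/mol at B3LYP-D3(BJ)/def2-TZVP, 14.2 kcal/mol at M06-2X/6-31G(d), 17.4 kcal/mol at ωB97X-D/6-311+G(d,p) and 17.7 kcal/mol at ωB97M-V/def2-TZVP. Each of these can also be told as a shift from the geometry's own level. In electronic energy in the gas phase, the change from B3LYP-D3(BJ)/def2-SVP to B3LYP-D3(BJ)/def2-TZVP//B3LYP-D3(BJ)/def2-SVP raises the barrier, counted from the separated molecules, by 3.6 kcal/mol. Next, in electronic energy in the gas phase, the change from B3LYP-D3(BJ)/def2-SVP to M06-2X/6-31G(d)//B3LYP-D3(BJ)/def2-SVP raises the barrier, counted from the separated molecules, by 3.8 kcal/mol. And then in electronic energy in the gas phase, the change from B3LYP-D3(BJ)/def2-SVP to ωB97X-D/6-311+G(d,p)//B3LYP-D3(BJ)/def2-SVP raises the barrier, counted from the separated molecules, by 7.0 kcal/mol.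

Solvent comes at the very end of the barrier's story: going from the gas phase to a conductor-like polarizable continuum model of acetonitrile at B3LYP-D3(BJ)/def2-SVP, in electronic energy, moves the barrier, counted from the separated molecules, by 0.6 kcal/mol: the two values count as about the same, and going from the gas phase to the SMD (solvation model based on density) continuum model of acetonitrile at B3LYP-D3(BJ)/def2-SVP, in electronic energy, moves the barrier, counted from the separated molecules, by 0.1 kcal/mol: the two values count as about the same. Then the other solvent: going from the gas phase to a conductor-like polarizable continuum model of toluene at B3LYP-D3(BJ)/def2-SVP, in electronic energy, moves the barrier, counted from the separated molecules, by 0.4 kcal/mol: the two values count as about the same, and going from the gas phase to the SMD (solvation model based on density) continuum model of toluene at B3LYP-D3(BJ)/def2-SVP, in electronic energy, moves the barrier, counted from the separated molecules, by 0.3 kcal/mol: the two values count as about the same.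

Where does the step lead? The path has a reaction energy of -69.0 kcal/mol between the minima at the two ends of the path, in electronic energy at ωB97M-V/def2-TZVP//B3LYP-D3(BJ)/def2-SVP in the gas phase. The step also shows a reaction energy of -70.7 kcal/mol between the minima at the two ends of the path, in electronic energy at B3LYP-D3(BJ)/def2-SVP in the gas phase. The calculation adds a reaction energy of -71.4 kcal/mol between the separate, relaxed molecules of the two sides, in electronic energy at ωB97M-V/def2-TZVP//B3LYP-D3(BJ)/def2-SVP in the gas phase. The blind forecast of -50.0 kcal/mol for the reaction energy in electronic energy between the separate, relaxed molecules of the two sides at ωB97M-V/def2-TZVP//B3LYP-D3(BJ)/def2-SVP in the gas phase turned out 21.4 kcal/mol too high.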